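Student: What goes on in this step, `CC[C:4]#[N+:7][N-:1][CH:8]=[CH2:3]>>CC[C:4]1=[N:7][N:1]=[CH:8][CH2:3]1`, on the way from the open chain to the ring?

Tutor: How long is the new bond C4-C3 at the transition state? Let us work toward that from the drawing.

As drawn, from left to right, this step is a 1,5-electrocyclisation of an N-vinyl nitrile imine.

Start on the left. C4 carries the ethyl group and is triple-bonded to N7, which has a positive formal charge. N7 is joined to N1, which has a negative formal charge. N1 holds the vinyl group, made of C8 and the methylene end C3. Now look at the right. The product is a five-membered ring of C4, N7, N1, C8 and C3. One bond forms, C4-C3, and none breaks.

The rest of the change is a shifting of bond orders. C8-C3 drops to a single bond. N1-C8 rises to a double bond. C4-N7 is drawn triple on the left and double on the right. N1-N7 is drawn single on both sides. Does that bond stay a bystander? And when the ends of the chain meet, how much of this shifting has taken place?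

Throughout, by bond order is meant the Wiberg bond order in the IAO basis, by charge the IAO charge, at B3LYP-D3(BJ)/def2-SVP.

Take the distance you asked about. The optimised geometries show C4-C3 at 2.40 Å at the transition state and C4-C3 at 1.51 Å at the product end of the path. At the saddle point, the new bond has a bond order of 0.33 for C4-C3 at the transition state, and C4-C3 has covered 26% of the way to its product bond order.

What about the bonds in the chain? On the carbon end, the same structure has a bond order of 1.37 for N1-C8 and a bond order of 1.55 for C8-C3. Then come the two bonds at N7, with a bond order of 2.07 for C4-N7 and a bond order of 1.31 for N1-N7.

Where does this point lie between the two ends? The transition state is early, and the path has a single stage.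

Does charge pass between the two atoms that join? For the atom bearing the ethyl group, the calculation has a charge of 0.00 e on C4 at the reactant end of the path and a charge of 0.07 e on C4 at the transition state. For the methylene end, it has a charge of -0.38 e on C3 at the reactant end of the path and a charge of -0.38 e on C3 at the transition state.

That leaves the energies: how high is the climb, and where does the step end? The level is PBE0-D3(BJ)/def2-TZVP//B3LYP-D3(BJ)/def2-SVP in the gas phase and the energies are given in electronic energy with zero-point energy, unless something else is named; a barrier is counted from the minimum at the reactant end of the path.

The calculation gives a 15.0 kcal/mol barrier in electronic energy with zero-point energy above the minimum at the reactant end of the path at PBE0-D3(BJ)/def2-TZVP//B3LYP-D3(BJ)/def2-SVP in the gas phase.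

For the whole step, from open chain to ring, there is a reaction energy in electronic energy with zero-point energy between the minima at the two ends of the path at PBE0-D3(BJ)/def2-TZVP//B3LYP-D3(BJ)/def2-SVP in the gas phase that comes to -42.5 kcal/mol.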